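I begin at the reactant end, where the drawn structures are all I have. The reaction as drawn is `C[C:3]1([CH2:7]O)[C:5](=O)[NH:8]1>>C[C:3](=[C:5]=O)[NH:8][CH2:7]O`. I read the left side atom by atom. C3, C5 and N8 make a three-membered ring. C3 carries a methyl group and C7, a methylene carbon with a hydroxyl group on it. C5 carries a carbonyl oxygen. N8 carries one hydrogen. Now the right side. The ring is gone. C7 stands on N8 and keeps its hydroxyl group. N8 keeps its hydrogen and stays on C3. C3 keeps its methyl group. C5 has two double bonds, one to C3 and one to oxygen. I write down the changes. C7-N8 forms. C3-C7 breaks. N8-C5 breaks. C3-C5 rises to a double bond. So C7 changes its partner from C3 to N8. In the calculation, the reacting atoms of the transition state form a ring of four atoms. What stays open is how high the climb goes, where the transition state lies, and how the bond changes are spaced along the path.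

I need two conventions before any number. The bond orders are of Wiberg's kind, in the IAO basis. Barriers are counted from the minimum at the reactant end of the path; unless something else is named they are given in electronic energy, in the gas phase, at B3LYP-D3(BJ)/def2-SVP.

My eye goes to C7 and N8. At 1% of the stretch of the path in which the bonds change the electronic energy at B3LYP-D3(BJ)/def2-SVP in the gas phase is 55.8 kcal/mol above the minimum at the reactant end of the path, with C7-N8 at 2.14 Å (bond order 0.06), C3-C7 at 1.75 Å (0.86), N8-C5 at 1.35 Å (1.13).

Where does the transition state lie? The transition state comes at 27% of the stretch of the path in which the bonds change. Now I look at C7 again, bonded to C3 on the left and to N8 on the right. At 27% of the stretch of the path in which the bonds change the electronic energy at B3LYP-D3(BJ)/def2-SVP in the gas phase is 89.3 kcal/mol above the minimum at the reactant end of the path, with C7-N8 at 1.95 Å (bond order 0.41), C3-C7 at 2.10 Å (0.36), N8-C5 at 1.42 Å (0.97).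

How far have the changing bonds come at the transition state? The three forming and breaking bonds have made 39% of their change in bond order at the transition state, on average: by that measure (under 40% early, over 60% late) it is early; where it lies on the way, in per cent of the stretch, is another measure.

How high is the climb? The calculation arrives at a barrier in electronic energy above the minimum at the reactant end of the path at B3LYP-D3(BJ)/def2-SVP in the gas phase that comes to 89.3 kcal/mol. Beside it stands a barrier in electronic energy above the minimum at the reactant end of the path at ωB97M-V/def2-TZVP//B3LYP-D3(BJ)/def2-SVP in the gas phase that comes to 90.0 kcal/mol.

Do the bonds change together or one after the other? Along the path C3-C7 changes before N8-C5. Bond by bond, C3-C7 reaches half of its change at 22% of the stretch of the path in which the bonds change; C7-N8 reaches half of its change at 32% of that stretch; N8-C5 reaches half of its change at 64% of that stretch.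

The point at 27% of the stretch of the path in which the bonds change is not the path's end: its energy stands 92.1 kcal/mol above the minimum at the product end of the path. I close with a reaction energy in electronic energy between the minima at the two ends of the path at B3LYP-D3(BJ)/def2-SVP in the gas phase that comes to -2.8 kcal/mol.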